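Bonds to make in `CC[N+:3](=[CH2:7])[O-:9].N#CC[N:5]=[CH2:6]>>CC[N:3]1[CH2:7][N:5](CC#N)[CH2:6][O:9]1`: C7-N5 forms and O9-C6 forms. Bonds to break outright: none as drawn. C7-N3 drops to a single bond, and N5-C6 drops to a single bond. The step drawn here, read from left to right, is a 1,3-dipolar cycloaddition of a nitrone to an imine. Reading the product off the labels, N3, C7, N5, C6 and O9 close a ring of five atoms, with the ethyl group on N3 and the cyanomethyl group on N5. The transition state is exo, taking cyanomethyl as the reference group.

What is "the barrier" of this one saddle point? Which kind of energy is meant, and counted from where? How far apart do the answers lie?

For these notes, the level is ωB97M-V/def2-TZVP//B3LYP-D3(BJ)/def2-SVP in the gas phase and the energies are given in electronic energy, unless something else is named; a barrier is counted from the separated molecules. Bare electronic energy comes first, and the calculation gives a barrier in electronic energy above the separated molecules at ωB97M-V/def2-TZVP//B3LYP-D3(BJ)/def2-SVP in the gas phase that comes to 9.7 kcal/mol. Zero-point energy is the next term, and the saddle point then carries a barrier in electronic energy with zero-point energy above the separated molecules at ωB97M-V/def2-TZVP//B3LYP-D3(BJ)/def2-SVP in the gas phase that comes to 11.6 kcal/mol. The enthalpy of activation is the enthalpy of the transition state minus the enthalpy of the starting point, the heat taken up on the climb at constant pressure. On this scale the step has a barrier in enthalpy above the separated molecules at ωB97M-V/def2-TZVP//B3LYP-D3(BJ)/def2-SVP in the gas phase that comes to 10.8 kcal/mol. Free energy is the next kind, and the step there has a barrier in free energy (harmonic, 1 atm) above the separated molecules at ωB97M-V/def2-TZVP//B3LYP-D3(BJ)/def2-SVP in the gas phase that comes to 24.1 kcal/mol. Treating the low modes after Grimme brings a barrier in free energy (low modes after Grimme, 1 atm) above the separated molecules at ωB97M-V/def2-TZVP//B3LYP-D3(BJ)/def2-SVP in the gas phase that comes to 24.7 kcal/mol. The standard state is the last switch. The harmonic treatment then gives a barrier in free energy (harmonic, 1 M) above the separated molecules at ωB97M-V/def2-TZVP//B3LYP-D3(BJ)/def2-SVP in the gas phase that comes to 22.2 kcal/mol. The Grimme treatment gives a barrier in free energy (low modes after Grimme, 1 M) above the separated molecules at ωB97M-V/def2-TZVP//B3LYP-D3(BJ)/def2-SVP in the gas phase that comes to 22.8 kcal/mol.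

All of that counts from the separated molecules. But the two partners also form a complex, and that minimum at the reactant end is a zero of its own. Counted from there, the calculation finds a barrier in electronic energy above the complex of the two partners at ωB97M-V/def2-TZVP//B3LYP-D3(BJ)/def2-SVP in the gas phase that comes to 17.6 kcal/mol. From the same complex the free-energy count gives a barrier in free energy (harmonic, 1 atm) above the complex of the two partners at ωB97M-V/def2-TZVP//B3LYP-D3(BJ)/def2-SVP in the gas phase that comes to 19.7 kcal/mol.

And the gap between the two zeros? Counted from the complex of the two partners the barrier in electronic energy at B3LYP-D3(BJ)/def2-SVP in the gas phase is 10.1 kcal/mol higher than counted from the separated molecules. The depth of the complex is no sharp number here: in a double-zeta basis close partners borrow each other's basis functions, and that lowers both the complex and the transition state by a few kcal/mol against the separated molecules.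

Where does the step lead? The path closes with a -18.6 kcal/mol reaction energy in electronic energy between the minima at the two ends of the path at ωB97M-V/def2-TZVP//B3LYP-D3(BJ)/def2-SVP in the gas phase. It also carries a -13.7 kcal/mol reaction energy in electronic energy between the minima at the two ends of the path at B3LYP-D3(BJ)/def2-SVP in the gas phase.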